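Which bonds between the labelled atoms have to be made and broken in `[CH2:3]=[N+:6]=[N-:5].C[C:1]#[C:2]c1ccc([N+](=O)[O-])cc1>>C[C:1]1=[C:2](c2ccc([N+](=O)[O-])cc2)[N:5]=[N:6][CH2:3]1`?

The step drawn here, read from left to right, is a 1,3-dipolar cycloaddition of a diazo compound to an alkyne.

Two new bonds have to be made, C3-C1 and N5-C2, and no bond has to be broken. Which existing bonds change their drawn order? C3-N6 drops to a single bond. C1-C2 is a triple bond on the left of the arrow and a double bond on the right.

What are the two molecules? One is diazomethane: C3 is a methylene carbon doubly bonded to N6, N6 carries a formal positive charge, and the terminal N5 carries a formal negative charge. The other is an alkyne with a methyl group on C1 and, on C2, a phenyl ring that bears a nitro group para to C2.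

Which end of the diazo unit meets which alkyne carbon? The methylene carbon C3 bonds to the methyl-bearing C1, and the terminal N5 bonds to the aryl-bearing C2.

What does the product look like? C1, C2, N5, N6 and C3 make up a five-membered ring, and C3 is the one ring atom with no double bond. The formal charges on N6 and N5 are gone, and no ring atom carries a charge.

One level serves throughout, B3LYP-D3(BJ)/def2-SVP, and the energies are electronic; each barrier stands above the separated molecules; no structure was relaxed in a solvent model: each such model acts on the gas-phase geometries as they are. This step's barrier is 13.7 kcal/mol in the gas phase and 13.3 kcal/mol in a conductor-like polarizable continuum model of toluene: the change of medium shifts the barrier by -0.4 kcal/mol. Among the steps counted for the class, 739 in all, the shifts centre on a median of +1.0 kcal/mol, with eight of ten inside +0.1 kcal/mol to +1.7 kcal/mol; this step is one of the counted; it lies below that span. As for a further step of this class, the estimate of the barrier in the conductor-like model of toluene is the value in the gas phase plus 1.0 kcal/mol; the margin on that is 0.9 kcal/mol (so far does the span reach from its median); the margin tells how well the one medium's barrier can stand in for the other's, nothing on the continuum model's accuracy; at 0.9 kcal/mol the margin is over half of the median's 1.0 kcal/mol: the rule says which way the barrier shifts rather than how far. Carried out on this step, the rule gives 13.7 kcal/mol plus 1.0 kcal/mol, that is 14.7 kcal/mol; the calculation in the conductor-like model of toluene gives 13.3 kcal/mol, so that 1.4 kcal/mol lies between the two, outside the margin; with nothing added the gap would be 0.4 kcal/mol: on this step the rule does worse than leaving the barrier as it is.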